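A: Take `C/C=C(\O)C(C)(O)O` as drawn, with labels `C/[CH:9]=[C:6](\O)[C:1](C)(O)[OH:5]`. C9 carries a methyl group and is double-bonded to C6. C6 carries a hydroxyl group and is bonded to C1. C1 carries a methyl group and two hydroxyl groups. For the opening step, in step 1 C6-H5 forms and O5-H5 and C1-C6 break.

B: C1 bears two hydroxyl groups that the drawing does not tell apart. Which one is meant?

A: The label O5 marks the oxygen whose hydrogen is H5. The second hydroxyl group on C1 takes no part and has no label.

B: What shape do the reacting atoms make at the saddle point?

A: They form a ring of four atoms there: C1, O5, H5 and C6.

B: And what does the drawing show once C1-C6 breaks?

A: Two molecules. C1 keeps its methyl group, its unlabelled hydroxyl group and O5. C1-O5 rises to a double bond. That molecule is acetic acid, `C[C:1](=[O:5])O`. C6 keeps its hydroxyl group and its double bond to C9, and it now bears the former H5. That molecule is the enol `C/[CH:9]=[CH:6]\O`, in which the methyl group on C9 and the hydroxyl group on C6 are drawn on one side of the double bond.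

B: How far has each of the three bonds come at the saddle point?

A: A word on terms: charges are IAO charges and bond orders are Wiberg bond orders in the IAO basis, at B3LYP-D3(BJ)/def2-SVP on the data set's geometries. The saddle point has a bond order of 0.37 for C6-H5 at the saddle point of step 1 and a bond order of 0.37 for O5-H5. Beside them stands a bond order of 0.38 for C1-C6.

B: And the bond from C1 to O5?

A: The calculation finds a bond order of 1.15 for C1-O5.

B: What are the distances in that ring?

A: The optimised structure has lengths of 1.42 Å for C6-H5 and 1.25 Å for O5-H5 and 2.05 Å for C1-C6.

B: Before we go on: what are the labels worth once the molecule has become two?

A: A fair thing to ask. Which of several like atoms carries a label into the next step is our convention, no finding; otherwise an atom keeps its label throughout.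

B: Then the next step. What are its reactants?

A: The second step takes both molecules as its reactants, `C[C:1](O)=[O:5]` and `C/[CH:9]=[CH:6]\O`. In step 2 C1-C9 and O5-C6 form.

B: By the drawings, C1 is the carbonyl carbon of the acid and O5 its carbonyl oxygen; C9 is the alkene carbon with the methyl group and C6 the one with the hydroxyl group. What becomes of the two double bonds?

A: Both are drawn single in the product: C6-C9 drops to a single bond, and C1-O5 drops to a single bond. The product is `CC1C(O)OC1(C)O`, with labels `C[CH:9]1[CH:6](O)[O:5][C:1]1(C)O`. It holds a four-membered ring with one oxygen atom in it.

B: What sits on the ring atoms?

A: C1 bears a methyl group and a hydroxyl group. C9 bears a methyl group. C6 bears a hydroxyl group and the former H5. The drawing gives no stereo marks at the ring carbons.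

B: So how do these groups stand to one another around the ring? I leave that as a question. What shape has the saddle point?

A: The reacting atoms form a ring of four atoms: C1, C9, C6 and O5.

B: Which of the two new bonds has come further there?

A: That structure has a bond order of 0.56 for C1-C9 at the saddle point of step 2 and a bond order of 0.24 for O5-C6.

B: And the two bonds drawn double in the reactants?

A: They come out with a bond order of 1.17 for C6-C9 at the saddle point of step 2 and a bond order of 1.21 for C1-O5.

B: The distances between the atoms that bond?

A: The optimised geometry shows lengths of 1.83 Å for C1-C9 and 2.16 Å for O5-C6.

B: What has changed over the whole chain of steps?

A: Here the labels speak. From the first structure to the last, by the labels: C6-H5, C1-C9 and O5-C6 are there at the end and were not at the start; O5-H5 and C1-C6 were there at the start and are not at the end.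

B: What does the energy profile of this chain of steps look like as a whole?

A: Conventions come before numbers. A barrier counts from the side before its step, each molecule optimised on its own, and stands, like every energy here, at B3LYP-D3/TZVP in the gas phase; all are electronic energies, without zero-point or thermal corrections. Energies: the RGD1 data set's own, at B3LYP-D3/TZVP; bond orders and charges: ours, at B3LYP-D3(BJ)/def2-SVP on its geometries; the set tied each saddle point to its reaction by a trained classifier and reports no path followed from any of them at a DFT level. This chain is our joining of separate entries of the data set: one entry's product side is the next entry's reactant side, and its energies in the two entries agree within 0.05 kcal/mol. Whether a molecule would take this road is not something that the numbers say. The profile in kcal/mol, heights counted from the starting molecule: step 1, a barrier of 72.9 to a saddle point at 72.9, products at 3.7; step 2, a barrier of 45.4 to a saddle point at 49.1, product at 6.3.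

B: For the ring compound, the end of this chain lies 6.3 kcal/mol above the starting molecule.

A: On the two barriers: step 1 has the largest barrier, 72.9 kcal/mol, which is also the largest rise to any later saddle point: judged by electronic energy, it is the slowest step of this chain.

B: For the second step, the products of step 1 lie 3.7 kcal/mol above the starting molecule; step 2's barrier is 45.4 kcal/mol; so its saddle point lies 49.1 kcal/mol above the starting molecule.

A: And on the summit of the profile: no point of this chain lies higher than the saddle point of step 1, 72.9 kcal/mol above the starting molecule.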